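Bonds to make and break in `C[C:1](=O)[O:9]/[CH:6]=[CH:7]\[C:4](c1ccccn1)=[O:5]>>C[C:1](=O)[O:5]/[C:4](c1ccccn1)=[CH:7]\[CH:6]=[O:9]`: O5-C1 forms and O9-C1 breaks, with the acetyl carbon C1 passing from O9 to O5.

The reactant is an acetate ester of an enol. Its acetyl group, C1 with a methyl group and a carbonyl oxygen, sits on O9. O9 sits on C6, a vinyl carbon with one hydrogen, and C6 is double-bonded to C7, a vinyl carbon that also has one hydrogen. C7 is joined to the ketone carbon C4, which carries the carbonyl oxygen O5. The remaining substituent on C4 is a pyridine ring, attached through the ring carbon next to the ring nitrogen. The chain O9, C6, C7, C4, O5 puts three carbons between the two oxygens that trade the acetyl group.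

In the product, C4-C7 rises to a double bond and O5-C4 drops to a single bond: C4 is now an alkene carbon bearing the acetate oxygen O5 and the pyridine ring. C6-O9 rises to a double bond and C7-C6 drops to a single bond: C6 is now an aldehyde carbon with O9 as its carbonyl oxygen.

A card (the numbers of one class's reactions, counted together) of this reaction's class rests on 35 reactions that we have computed ourselves; each is, as drawn, a 1,5-shift of an acyl group between the two oxygens of an enol ester of a 1,3-dicarbonyl compound; they all start from an enol formate, acetate or other ester formed at the acetyl group of a 1,3-diketone, or an enol acetate formed at the formyl group of a 3-oxoaldehyde; their size: 14 to 23 non-hydrogen atoms in all. The setting: electronic energy, ωB97M-V/def2-TZVP//B3LYP-D3(BJ)/def2-SVP, the gas phase; a barrier is measured from the minimum at the reactant end of the path. The card's barriers: median 14.5 kcal/mol; eight in ten from 12.4 kcal/mol to 16.6 kcal/mol. Tried on its own members, each left out in turn, the median of the others misses the calculated barrier by 1.1 kcal/mol on the mean; 77% of these estimates lie within two kcal/mol. Estimated from the other members alone, this reaction's barrier is 14.5 kcal/mol. The calculation on this reaction itself puts the barrier at 15.6 kcal/mol. The range of eight in ten of the card's barriers has this one inside it. The estimate missed by 1.1 kcal/mol, too low; that is about as large as the card's mean error of 1.1 kcal/mol. At the saddle point, for O5-C1 the card's middle eight tenths run from 1.67 Å to 1.78 Å, the card's estimate is 1.75 Å, the calculated length 1.76 Å; for O9-C1 the card's middle eight tenths run from 1.68 Å to 1.80 Å, the card's estimate is 1.76 Å, the calculated length 1.77 Å.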